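`O=Cc1ccc([C:7]#[N+:3][S-:4])cc1.[CH:2]#[CH:5]`

The bonds to settle are C7-C2 and S4-C5, and the reaction they belong to is `O=Cc1ccc([C:7]#[N+:3][S-:4])cc1.[CH:2]#[CH:5]>>O=Cc1ccc(-[c:7]2[n:3][s:4][cH:5][cH:2]2)cc1`. As drawn, from left to right, this step is a 1,3-dipolar cycloaddition of a nitrile sulfide to an alkyne.

On the left stands `O=Cc1ccc([C:7]#[N+:3][S-:4])cc1`, a benzene ring bearing an aldehyde group and, para to it, the nitrile sulfide unit: C7 on the ring, triple-bonded to N3, and N3 bonded to S4. As drawn, N3 carries the formal plus charge and S4 the formal minus charge, and S4 has no other substituent. The partner is `[CH:2]#[CH:5]`, acetylene, with C2 and C5 joined by a triple bond and one hydrogen on each carbon. C7-C2 forms between the carbon bearing the aryl group and one alkyne carbon, and S4-C5 forms between the sulfur and the other alkyne carbon. Nothing has to be broken outright. The product, `O=Cc1ccc(-[c:7]2[cH:2][cH:5][s:4][n:3]2)cc1`, is a neutral five-membered ring made up of C7, N3, S4, C5 and C2, with the aldehyde-bearing benzene ring on C7.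

The structures are the gas-phase ones throughout, and a solvent model is laid on them in single-point calculations; barriers are heights above the separated molecules; barriers are told in electronic energy, at B3LYP-D3(BJ)/def2-SVP. This step's barrier is 6.3 kcal/mol in the gas phase and 8.7 kcal/mol in a conductor-like polarizable continuum model of acetonitrile, and the shift is +2.4 kcal/mol. With 413 steps of this class counted, the shift of the barrier has +2.5 kcal/mol as its median and +1.9 kcal/mol to +3.8 kcal/mol as the span of eight in ten; this step is one of the counted; it lies within that span. Should a further step of the class come up, the barrier in the conductor-like model of acetonitrile is estimated as the one in the gas phase plus 2.5 kcal/mol, plus or minus 1.3 kcal/mol (so far does the span reach from its median); the margin tells how well the one medium's barrier can stand in for the other's, nothing on the continuum model's accuracy; the margin of this class is larger than half of its median shift (1.3 kcal/mol against 2.5 kcal/mol): in eight of ten counted steps the barrier shifts the same way, by +1.9 kcal/mol at one end and +3.8 kcal/mol at the other. Carried out on this step, the rule gives 6.3 kcal/mol plus 2.5 kcal/mol, that is 8.8 kcal/mol, and the calculation in the conductor-like model of acetonitrile has 8.7 kcal/mol, a distance of 0.1 kcal/mol, inside the margin; had nothing been added, 2.4 kcal/mol would lie between the two.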